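Look at `C/[C:1](O)=[C:5](/N)[CH:9](C)[OH:8]` and its product `C/[CH:9]=[C:5](\N)[C:1](C)(O)[OH:8]` with me, and begin where the forecaster began. The forecaster pictured a hydroxyl group sliding along a frame of three carbons, with the oxygen bridging the two outer carbons on its way. What do the drawn structures say by themselves? O8 sits on C9 in the reactant and on C1 in the product. C9-O8 breaks and C1-O8 forms. C5-C1 drops to a single bond and C9-C5 rises to a double bond. The reacting atoms C1, C5, C9 and O8 close a ring of four atoms at the transition state.

How did the reasoning go on from there? The forecaster thought that a shift of this kind would be poorly set up in its orbitals. It reasoned that the migrating oxygen would give the transition state the character of an ion pair, with a cationic carbon frame and a hydroxide-like oxygen. The forecaster argued that the hydroxyl group on C1 and the amino group on C5 would spread the positive charge (a mistake for the amino group, which sits on the middle carbon of the allyl cation and cannot take up the charge by conjugation), and that the methyl groups would add some help. It expected a costly migration all the same, yet one that should stay below the cost of an unassisted hydroxyl shift. As for the geometry, the forecaster judged the two carbon-oxygen bonds to be chemically alike, so it expected a nearly symmetric arrangement. It guessed that C1-O8 would be slightly the shorter of the two, since it thought the donor groups would make C1 the more electrophilic partner. On the position along the path, the forecaster expected a central transition state.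

Now to the optimised saddle point, which has a single imaginary frequency of 418i cm-1. Where is the oxygen? Start with the bond that is being made: the structure shows a C1-O8 distance of 2.30 Å at the transition state, against a C1-O8 distance of 1.43 Å at the product end of the path. The blind forecast of 1.98 Å for C1-O8 at the transition state is 0.32 Å shorter than the calculated value. Then the bond that is being given up. It starts from a C9-O8 distance of 1.43 Å at the reactant end of the path, and the saddle point shows a C9-O8 distance of 2.23 Å at the transition state. For this second distance, the forecast of 2.04 Å for C9-O8 is 0.19 Å shorter than the calculated value. The guess that C1-O8 would be slightly the shorter of the two does not hold: it is the longer at the transition state.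

How far have the bonds come? You need a convention before you read such numbers: bond orders are Wiberg bond orders in the IAO basis and charges are IAO charges, at B3LYP-D3(BJ)/def2-SVP. With that in hand, C1-O8 has covered 27% of the way to its product bond order at the transition state, and C9-O8 has covered 68% of the way to its product bond order. In the carbon frame you find a C5-C1 bond order of 1.24 and a C9-C5 bond order of 1.51. What about the oxygen itself? It carries a charge of -0.55 e on O8 at the reactant end of the path and a charge of -0.82 e on O8 at the transition state. Over the two carbon-oxygen bonds, the two forming and breaking bonds have made 47% of their change in bond order on average. On where the saddle point lies along the path, the blind forecast that the transition state would be central holds: the saddle point is central.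

One question is left: how high is the climb? Again a convention comes before the numbers: the level is ωB97M-V/def2-TZVP//B3LYP-D3(BJ)/def2-SVP in the gas phase and the energies are given in electronic energy, unless something else is named; a barrier is counted from the minimum at the reactant end of the path. The product side comes with a reaction energy in electronic energy between the minima at the two ends of the path at ωB97M-V/def2-TZVP//B3LYP-D3(BJ)/def2-SVP in the gas phase that comes to -6.4 kcal/mol. For the climb, two other functionals can be set beside the main one. One of them yields a 57.5 kcal/mol barrier in electronic energy above the minimum at the reactant end of the path at B3LYP-D3(BJ)/def2-SVP in the gas phase. Another yields a 62.2 kcal/mol barrier in electronic energy above the minimum at the reactant end of the path at M06-2X/def2-TZVP//B3LYP-D3(BJ)/def2-SVP in the gas phase. The number to keep in your notes is a 57.7 kcal/mol barrier in electronic energy above the minimum at the reactant end of the path at ωB97M-V/def2-TZVP//B3LYP-D3(BJ)/def2-SVP in the gas phase. The blind forecast of 44.0 kcal/mol for the barrier in electronic energy above the minimum at the reactant end of the path at ωB97M-V/def2-TZVP//B3LYP-D3(BJ)/def2-SVP in the gas phase lies 13.7 kcal/mol under the calculated value.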